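Both paths start from one and the same ring, `O=[S:6]1(=O)[CH2:7][C:2](C(F)(F)F)=[CH:4][C@H:3]1c1ccccc1`. Five atoms close it: S6, C7, C2, C4 and C3. S6 carries two oxygen atoms, C7 is a methylene group, C2 bears the trifluoromethyl group, and C3, a stereocentre, bears the phenyl group. C2 and C4 share the double bond of the ring.

Both paths take this ring apart in the same way. C7-S6 breaks and C3-S6 breaks. Sulfur dioxide, `O=S=O`, leaves the ring, and the four ring carbons remain as an open chain. In that chain C7-C2 rises to a double bond, C4-C3 rises to a double bond, and C2-C4 drops to a single bond.

The list of bonds that change is the same on both paths. They go by the name of the alkene that they make at C4-C3. Written with its labels, the Z-alkene path is `O=[S:6]1(=O)[CH2:7][C:2](C(F)(F)F)=[CH:4][C@H:3]1c1ccccc1>>O=[S:6]=O.FC(F)(F)[C:2](=[CH2:7])/[CH:4]=[CH:3]\c1ccccc1`, and the E-alkene path is `O=[S:6]1(=O)[CH2:7][C:2](C(F)(F)F)=[CH:4][C@H:3]1c1ccccc1>>O=[S:6]=O.FC(F)(F)[C:2](=[CH2:7])/[CH:4]=[CH:3]/c1ccccc1`. Three things are open. Which of the two breaking bonds has come further at each transition state? How high is each barrier above the shared reactant? And in what do the two transition states differ?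

Bond orders are Wiberg bond orders in the IAO basis, at B3LYP-D3(BJ)/def2-SVP. Take the Z-alkene path. Its optimised saddle point has 2.24 Å for C7-S6 and 2.53 Å for C3-S6 at the Z-alkene transition state. As for the progress of these two bonds, C3-S6 is further along than C7-S6 at the Z-alkene transition state. Now the E-alkene path, where the optimised saddle point has 2.18 Å for C7-S6 and 2.49 Å for C3-S6 at the E-alkene transition state. The calculation finds that at the E-alkene transition state, C7-S6 is less advanced than C3-S6. As for the place of these saddle points along the reaction coordinate, the transition state is central in both paths.

The next question concerns the energy of these two structures. What follows is electronic energy at ωB97M-V/def2-TZVP on geometries from B3LYP-D3(BJ)/def2-SVP in the gas phase wherever nothing else is named, with each barrier counted from the reactant at its lowest located minimum. From the shared reactant, going from the E-alkene path to the Z-alkene path raises the barrier in electronic energy above the reactant at its lowest located minimum at ωB97M-V/def2-TZVP//B3LYP-D3(BJ)/def2-SVP in the gas phase by 5.0 kcal/mol, from 30.4 kcal/mol to 35.4 kcal/mol. On these barriers, the E-alkene path is favoured over the Z-alkene path, of the paths computed.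

Where do the two transition states differ? Set side by side, the bond to the phenyl-bearing carbon gives the first contrast: C3-S6 at the Z-alkene transition state, 2.53 Å, is longer than that bond at the E-alkene transition state, 2.49 Å. The bond to the methylene carbon gives the second: C7-S6 at the Z-alkene transition state, 2.24 Å, is longer than that bond at the E-alkene transition state, 2.18 Å. On the overall progress of the breaking bonds, the two paths are about the same in the mean share of their change in bond order that the two breaking bonds have made and the synchronicity, all at the transition state.

The far side of the step is a separate matter, with the diene and sulfur dioxide apart from each other. For these two product sides, the reaction energy in electronic energy between the separate, relaxed molecules of the two sides at ωB97M-V/def2-TZVP//B3LYP-D3(BJ)/def2-SVP in the gas phase on the Z-alkene path, 17.5 kcal/mol, is higher than that on the E-alkene path, 14.4 kcal/mol. The method of the geometries supplies a second pair of barriers, and there the barrier in electronic energy above the reactant at its lowest located minimum at B3LYP-D3(BJ)/def2-SVP in the gas phase on the E-alkene path, 16.3 kcal/mol, is lower than that on the Z-alkene path, 20.1 kcal/mol.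

Does the C7-S6 distance at the transition state go along with the barrier here?

In this pair the lower barrier in electronic energy above the reactant at its lowest located minimum at ωB97M-V/def2-TZVP//B3LYP-D3(BJ)/def2-SVP in the gas phase goes with the shorter C7-S6 distance at the transition state.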